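Which bonds have to be made and broken in this step, and between which named atoms: `[CH3:8][OH:5].COC[C:4](c1ccc(C(F)(F)F)cc1)=[O:1]>>[CH2:8]=[O:5].COC[C@@H:4](c1ccc(C(F)(F)F)cc1)[OH:1]`?

As drawn, from left to right, this step is an uncatalysed transfer of two hydrogens from an alcohol to a carbonyl group.

Two bonds form, H8-C4 and H5-O1, and two break, H8-C8 and O5-H5. H8 passes from C8 to C4, a carbon to a carbon, and H5 passes from O5 to O1, an oxygen to an oxygen. The alcohol here is methanol: C8 is its carbon, bearing three hydrogens of which H8 is the one that leaves, and O5 is its oxygen, bearing H5. The carbonyl partner is a ketone. Its C4 is double-bonded to O1, and its two further substituents are a methoxymethyl group and a six-membered benzene ring. That ring bears a trifluoromethyl group para to C4. On the methanol side, C8-O5 rises to a double bond, and the molecule drawn at the end is formaldehyde, with two hydrogens on C8. On the ketone side, C4-O1 drops to a single bond. The product there is an alcohol: O1 carries the former H5, and C4 carries the former H8, O1, the methoxymethyl group and the ring. Those are four different substituents, and the drawing gives C4 one defined configuration, a stereocentre that the ketone lacks. No formal charge stands on any atom of the four molecules.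

No structure was relaxed in a solvent model: each such model acts on the gas-phase geometries as they are; barriers are told in electronic energy, at B3LYP-D3(BJ)/def2-SVP; the zero of every barrier is the separated molecules. This step has a barrier of 23.6 kcal/mol in the gas phase and one of 25.6 kcal/mol in a conductor-like polarizable continuum model of acetonitrile, a shift of +2.0 kcal/mol with the change of medium. Looking at all 249 counted steps of this class, a median shift of +2.4 kcal/mol is found, and a span of +1.7 kcal/mol to +3.0 kcal/mol for eight of ten; this step, itself counted, lies within that span. If a further step of this class is in question, the barrier in the gas phase plus 2.4 kcal/mol serves as the estimate of the one in the conductor-like model of acetonitrile; the margin on that is 0.7 kcal/mol (so far does the span reach from its median); the margin is as wide as the shift scatters in the class and says nothing of a model's accuracy. Taking this step as the case, 23.6 kcal/mol plus 2.4 kcal/mol is 26.0 kcal/mol, and the calculation in the conductor-like model of acetonitrile has 25.6 kcal/mol; the two lie 0.4 kcal/mol apart, inside the margin; with nothing added the gap would be 2.0 kcal/mol. This step's gas-phase barrier is better taken from ωB97M-V/def2-TZVP, which on the same geometries gives 32.2 kcal/mol.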